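Which bonds have to be made and broken between the named atoms of `[CH3:5][OH:1].C[C:4](C)=[N:8]c1cc(F)cc(F)c1>>[CH2:5]=[O:1].C[CH:4](C)[NH:8]c1cc(F)cc(F)c1`? As drawn, from left to right, this step is an uncatalysed transfer of two hydrogens from an alcohol to an imine. Two bonds form, H5-C4 and H1-N8, and two break, H5-C5 and O1-H1. What are the two molecules? On the left you have methanol, `[CH3:5][OH:1]`: C5 carries three hydrogens, H5 among them, and O1 carries H1. Its partner is the imine `C[C:4](C)=[N:8]c1cc(F)cc(F)c1`. Look at the imine carbon, C4: it bears two methyl groups and a double bond to N8. And N8? It bears a phenyl ring, six-membered as drawn, with two fluorine atoms, each meta to the ring carbon joined to N8.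

Where does each hydrogen belong on the two sides? H5-C5 breaks and H5-C4 forms, so this hydrogen is bound to carbon on both sides. O1-H1 breaks and H1-N8 forms, so this hydrogen is bound to oxygen on the left and to nitrogen on the right. What happens to the bonds between the heavy atoms? C5-O1 rises to a double bond, and C4-N8 drops to a single bond. You will find no bond between C5 and C4 or between O1 and N8 on either side of the arrow, so the carbon skeletons of the two molecules stay separate.

What is new on the right? You get formaldehyde, `[CH2:5]=[O:1]`, and the secondary amine `C[CH:4](C)[NH:8]c1cc(F)cc(F)c1`: C4 now bears the former H5 beside its two methyl groups and N8, N8 bears the former H1 beside C4 and the ring, and O1 carries no hydrogen.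

In this class two molecules meet at the saddle point; level, geometries and harmonic frequencies: B3LYP-D3(BJ)/def2-SVP; ideal gases, 298.15 K, 1 atm each; barriers count from the separated molecules. From electronic to Gibbs free energy a barrier adds three changes: zero-point energy, thermal enthalpy, and entropy times minus the temperature. In electronic energy 19.4 kcal/mol, in free energy 32.1 kcal/mol: this reaction's correction comes to +12.7 kcal/mol. The entropy term alone comes to +14.8 kcal/mol: at the saddle point two molecules move as one unit, and free motion has turned into vibration. Four in five of 76 counted reactions of the class show a correction from +10.0 kcal/mol to +12.3 kcal/mol, median +10.6 kcal/mol; here it lies over that range. Among these reactions a correction of +10.6 kcal/mol brought the electronic barrier to the one in free energy, within a margin of 1.7 kcal/mol, in at least four cases in five. Here: 19.4 kcal/mol plus 10.6 kcal/mol makes 30.0 kcal/mol, against 32.1 kcal/mol computed: 2.1 kcal/mol apart, outside the margin. This step's electronic barrier is better taken from ωB97M-V/def2-TZVP, which on the same geometries gives 31.3 kcal/mol.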